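`N#Cc1cccc([N:4]=[N+:2]=[N-:3])c1.CN(C)[CH:8]=[CH2:7]`

Notes to self, azide step. Two bonds have to be made, N4-C8 and N3-C7, and the drawing has none that breaks. The reaction as drawn: `N#Cc1cccc([N:4]=[N+:2]=[N-:3])c1.CN(C)[CH:8]=[CH2:7]>>CN(C)[C@@H:8]1[N:4](c2cccc(C#N)c2)[N:2]=[N:3][CH2:7]1`.

As drawn, from left to right, this step is a 1,3-dipolar cycloaddition of an azide to an alkene.

Reading the left side, `N#Cc1cccc([N:4]=[N+:2]=[N-:3])c1` has the chain N4, N2, N3, with N4 attached to a benzene ring; that ring also carries a cyano group, meta to the chain. N2 bears the formal plus charge and N3 the formal minus charge. In `CN(C)[CH:8]=[CH2:7]`, C8 carries the dimethylamino group and C7 is the bare methylene end of the double bond. The labels fix the new links: N4, the nitrogen on the ring, goes to C8, and N3, the terminal nitrogen, goes to C7.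

On the right stands `CN(C)[C@@H:8]1[N:4](c2cccc(C#N)c2)[N:2]=[N:3][CH2:7]1`, which holds a five-membered ring. In it N4 carries the benzene ring, C8 keeps the dimethylamino group and C7 is a methylene. Across the step, N4-N2 drops to a single bond, and C8-C7 drops to a single bond as well. N2-N3 is drawn double on both sides.

Two conventions for everything that comes next. The setting, unless another is named: electronic energy, B3LYP-D3(BJ)/def2-SVP, the gas phase, with a barrier measured from the complex of the two partners. The charges are IAO charges and the bond orders are of Wiberg's kind, in the IAO basis.

Now to the path. Watch the two gaps, N4-C8 and N3-C7: 2% into the stretch of the path in which the bonds change, the electronic energy at B3LYP-D3(BJ)/def2-SVP in the gas phase stands at 8.5 kcal/mol above the complex of the two partners; N4-C8 is 2.77 Å long (bond order 0.03), N3-C7 is 2.56 Å long (0.08).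

How high is the barrier? The calculation has a barrier of 13.3 kcal/mol above the complex of the two partners, in electronic energy at B3LYP-D3(BJ)/def2-SVP in the gas phase. Beside it stands a barrier of 18.5 kcal/mol above the complex of the two partners, in electronic energy at ωB97M-V/def2-TZVP//B3LYP-D3(BJ)/def2-SVP in the gas phase.

Where does the transition state lie? The transition state lies at 30% of the stretch of the path in which the bonds change.

How far have the two new bonds come at that saddle point? At the transition state the two forming bonds stand, on average, at 31% of their change in bond order; under 40% counts as early and over 60% as late, so it is early; the per cent of the stretch measures something else, the place on the way.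

Which of the two, N4-C8 or N3-C7, has come further there? N3-C7 is further along than N4-C8 at the transition state.

And over the whole stretch, do N4-C8 and N3-C7 change together or one after the other? Along the path N3-C7 changes before N4-C8. In numbers, N3-C7 is half changed at 31% of the stretch of the path in which the bonds change, and N4-C8 is half changed at 72% of that stretch. The path has a single stage.

Now look again at the pairs N4 with C8 and N3 with C7: 74% into the stretch of the path in which the bonds change, the electronic energy at B3LYP-D3(BJ)/def2-SVP in the gas phase stands at 2.5 kcal/mol above the complex of the two partners; N4-C8 is 2.01 Å long (bond order 0.48), N3-C7 is 1.50 Å long (0.95).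

From the point at 74% of that stretch the energy has 19.5 kcal/mol yet to fall to the minimum at the product end of the path. The calculation gives a reaction energy of -17.0 kcal/mol between the minima at the two ends of the path, in electronic energy at B3LYP-D3(BJ)/def2-SVP in the gas phase.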